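`COC(=O)[C:7]#[N+:6][N-:3]C.C[C@H](C(F)(F)F)[CH:4]=[O:9]`

Student: In this step, what has to happen to the atoms, and how hard is it for them?

Tutor: Begin with the ring of five atoms in which the bonds change, C7, N6, N3, C4 and O9, and read them off the drawing: `COC(=O)[C:7]#[N+:6][N-:3]C.C[C@H](C(F)(F)F)[CH:4]=[O:9]>>COC(=O)[C:7]1=[N:6][N:3](C)[C@@H:4]([C@H](C)C(F)(F)F)[O:9]1`. The step drawn here, read from left to right, is a 1,3-dipolar cycloaddition of a nitrile imine to a carbonyl group. Partner A is `C[N-:3][N+:6]#[C:7]C(=O)OC`, which bears N3, N6 and C7, and partner B is `C[C@@H]([CH:4]=[O:9])C(F)(F)F`, which bears C4 and O9.

C7 and N3 are the two ends of the chain in partner A, and C4 and O9 are the two ends of the carbonyl group in partner B. Two bonds form, C7-O9 and N3-C4, and they close the ring. O9-C4 drops to a single bond. C7-N6 is drawn triple on the left and double on the right. Now look at what sits on the ring atoms: C7 carries the ester group, N3 carries a methyl group, and C4 carries a hydrogen and the carbon that holds a methyl and a trifluoromethyl group.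

That leaves several open questions. Does anything stop on the way from one end to the other? The path has a single stage, and along the path N3-C4 and C7-O9 change together.

How long are the new bonds at the saddle point? The optimised structure has C7-O9 at 2.12 Å and N3-C4 at 2.15 Å at the transition state, and it has a single imaginary frequency of 278i cm-1. Within that motion, of the stretching of the two forming bonds in the imaginary mode, C7-O9 makes up 65%.

How far has each new bond come? The bond orders are of Wiberg's kind, in the IAO basis and the charges are IAO charges, at B3LYP-D3(BJ)/def2-SVP. In these terms, C7-O9 has covered 22% of the way to its product bond order at the transition state, and N3-C4 has covered 29% of the way to its product bond order. On average the two forming bonds stand at 26% of their change in bond order, and the saddle point is early. And the two drawn multiple bonds? The same structure has a C7-N6 bond order of 2.02 at the transition state and an O9-C4 bond order of 1.62.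

Which partner gives electrons? Partner A has given up 0.13 e of charge at the transition state, and partner B has taken up 0.13 e of charge at the transition state. On the orbital side, the gap from the HOMO of partner A to the LUMO of partner B at B3LYP-D3(BJ)/def2-SVP, 5.2 eV, is smaller than the gap from the HOMO of partner B to the LUMO of partner A at B3LYP-D3(BJ)/def2-SVP, 6.4 eV. Atom by atom, the calculation has C7 with a charge of -0.06 e at the reactant end of the path and C7 with a charge of 0.08 e at the transition state.

Now we come to energies. Unless something else is named, barriers are counted from the complex of the two partners and given in free energy (harmonic, 1 M), in the gas phase, at ωB97M-V/def2-TZVP//B3LYP-D3(BJ)/def2-SVP.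

What does it cost, in electronic energy, to bend each partner into shape? The electronic distortion energy of partner A at B3LYP-D3(BJ)/def2-SVP in the gas phase, 14.7 kcal/mol, is larger than that of partner B, 6.1 kcal/mol. Against that stands an electronic interaction energy of -21.0 kcal/mol between the two distorted partners at the transition state at B3LYP-D3(BJ)/def2-SVP in the gas phase.

How high is the barrier, then? The calculation gives a barrier of 12.7 kcal/mol in free energy (harmonic, 1 M) above the complex of the two partners at ωB97M-V/def2-TZVP//B3LYP-D3(BJ)/def2-SVP in the gas phase.

And where does the step end? The ring closes with a reaction energy of -44.4 kcal/mol in free energy (harmonic, 1 M) between the minima at the two ends of the path at ωB97M-V/def2-TZVP//B3LYP-D3(BJ)/def2-SVP in the gas phase.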